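`FC(F)(F)/[CH:5]=[CH:1]/[CH+][CH:2]=[CH2:8]>>FC(F)(F)[C@H:5]1[CH2:8][CH+:2]C=[CH:1]1`

`[CH+]([CH:2]=[CH2:8])/[CH:1]=[CH:5]/[Br:7]>>C1=[CH:1][C@H:5]([Br:7])[CH2:8][CH+:2]1`

As drawn, from left to right, either reaction is a 4 pi electrocyclic ring closure of a pentadienyl cation.

The single change between the two structures is the group on C5: a trifluoromethyl group in the trifluoromethyl member, a bromine atom in the bromo member. Apart from that group, each reactant is an open chain of five carbons with a formal positive charge on the central carbon, flanked by a double bond between C1 and C5 and a double bond between C2 and C8. C8 is an unsubstituted methylene end. In both reactions C8-C5 forms and closes the ring, and no bond breaks. C8-C2 drops to a single bond, and C1-C5 drops to a single bond. The changed group thus stands directly on an atom that gains a bond. Each product is a cation with a five-membered carbon ring, whose ring atoms are C5, C8, C2, the former central carbon and C1. A double bond joins C1 to the former central carbon, and the positive charge is drawn on C2.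

The geometries come from B3LYP-D3(BJ)/def2-SVP for both levels; gaps of 1.0 kcal/mol or less are left uncalled; the two barriers have the same kind of zero: the reactant at its lowest located minimum; all barriers here are electronic energies in the gas phase.

At M06-2X/def2-TZVP one finds a barrier of 11.2 kcal/mol for the trifluoromethyl member and of 14.5 kcal/mol for the bromo member, a gap of 3.3 kcal/mol with the trifluoromethyl member as the lower.

At ωB97M-V/def2-TZVP the barrier is 10.0 kcal/mol for the trifluoromethyl member and 12.8 kcal/mol for the bromo member; between the two lies a gap of 2.8 kcal/mol, the trifluoromethyl member being the lower.

The barriers move by -1.2 kcal/mol for the trifluoromethyl member and by -1.7 kcal/mol for the bromo member between M06-2X/def2-TZVP and ωB97M-V/def2-TZVP; the bromo member's barrier less the trifluoromethyl member's makes a gap of +3.3 kcal/mol before the change and of +2.8 kcal/mol after, a move of 0.5 kcal/mol.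

For the 45 pairs counted in this class, which 32 reactions make up, by size, the median move is 0.9 kcal/mol for a barrier and 0.2 kcal/mol for a gap, and eight gaps of ten move by 0.4 kcal/mol or less; counted over the 40 pairs whose gap is called at M06-2X/def2-TZVP: the same order at ωB97M-V/def2-TZVP in 38, the other order in none, too close to call in 2; this pair is one of those counted.

With a further pair of the class in view, take the gap at M06-2X/def2-TZVP as the estimate of the gap at ωB97M-V/def2-TZVP, usually to within 0.4 kcal/mol; a single barrier is another matter: its median move, 0.9 kcal/mol, is at least twice the gap's, 0.2 kcal/mol; none of these numbers says how accurate either level is.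

This pair's gap moves by 0.5 kcal/mol, beyond the allowance of 0.4 kcal/mol; and the order stands: the lower barrier is the trifluoromethyl member's at M06-2X/def2-TZVP and at ωB97M-V/def2-TZVP.

How often such an estimate holds was counted on some computed cases of the class; for further cases it may hold less often.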